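`COC(=O)[N-:5]/[N+:6](C)=[N:1]/C.[CH:9]#[CH:8]>>COC(=O)[N:5]1[N:6](C)[N:1](C)[CH:9]=[CH:8]1`

`C/[N:1]=[N+:6](\C)[N-:5]C.[CH:9]#[CH:8]>>C[N:1]1[N:6](C)[N:5](C)[CH:8]=[CH:9]1`

The two reactions shown share their class: either one, taken from left to right as drawn, is a 1,3-dipolar cycloaddition of an azimine to an alkyne.

The two structures differ in one group: the substituent on N5 is methoxycarbonyl in the methoxycarbonyl member and methyl in the methyl member. On the left-hand side of each reaction stand two molecules: an azimine, an open chain of the three nitrogens N1, N6 and N5 with a formal positive charge on N6 and a formal negative charge on N5, and ethyne, whose carbons are C9 and C8. On the right-hand side stands one molecule, a five-membered ring of N5, N6, N1, C9 and C8 that bears no formal charge. The right-hand side has two bonds that the left-hand side lacks, N1-C9 and N5-C8. N1-N6, double on the left, drops to a single bond, and C9-C8, triple on the left, is a double bond on the right. The changed group is bonded directly to N5 on both sides, and N5 is one of the atoms whose bonds change: on the left it is the negatively charged end of the chain, and on the right it is the ring atom that carries the new bond to C8. In the methoxycarbonyl member, the atom attached to N5 is the carbonyl carbon, with the group's two oxygens bonded to that carbon.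

Reactants and products keep the structures optimised at B3LYP-D3(BJ)/def2-SVP, at whichever level their energy is computed; for both members the reaction energy is taken between the separate, relaxed molecules of the two sides, right-hand side less left-hand side; reaction energies are ranked with their signs, the more negative being the lower, and not ranked at 1.0 kcal/mol or less apart; what is compared throughout is the electronic reaction energy in the gas phase.

Taken at B3LYP-D3(BJ)/def2-SVP, the reaction energy is -65.0 kcal/mol in the methoxycarbonyl member's case and -54.6 kcal/mol in the methyl member's: a difference of 10.4 kcal/mol, and the methoxycarbonyl member lies lower.

At ωB97M-V/def2-TZVP the methoxycarbonyl member shows a reaction energy of -62.9 kcal/mol, the methyl member one of -53.9 kcal/mol: a difference of 9.0 kcal/mol, and the methoxycarbonyl member lies lower.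

Run the methyl member's reaction forwards and the methoxycarbonyl member's backwards, on paper: the energy of that exchange is the methyl member's reaction energy less the methoxycarbonyl member's.

The shifts from B3LYP-D3(BJ)/def2-SVP to ωB97M-V/def2-TZVP are +2.1 kcal/mol (the methoxycarbonyl member) and +0.7 kcal/mol (the methyl member); the difference between the two changes by 1.4 kcal/mol, from +10.4 kcal/mol to +9.0 kcal/mol.

From 377 reactions of this class 570 pairs were formed and counted: the median shift of a reaction energy is 1.6 kcal/mol in size, the median change of a difference 1.1 kcal/mol; eight in ten differences change by 2.0 kcal/mol or less; 447 pairs can be ranked at B3LYP-D3(BJ)/def2-SVP, and at ωB97M-V/def2-TZVP the ranking is unchanged in 417, reversed in 1 and lost, as too close, in 29; this pair was itself counted.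

In the case of one more pair from this class, take the difference at ωB97M-V/def2-TZVP to be its value at B3LYP-D3(BJ)/def2-SVP: within 2.0 kcal/mol of that value eight times out of ten; the ranking is kept in 417 of 447 ranked pairs; single reaction energies are shifted more, but less than twice as much: 1.6 kcal/mol against 1.1 kcal/mol in the median; whether either level is right in itself, these counts do not say.

For this pair the rule is off by 1.4 kcal/mol, a miss within the 2.0 kcal/mol that covers eight pairs in ten; the ranking is the same both times: the methoxycarbonyl member lies lower at B3LYP-D3(BJ)/def2-SVP and at ωB97M-V/def2-TZVP.

How often such an estimate holds was counted on some computed cases of the class; for further cases it may hold less often.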